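The methoxymethyl member: `Br[C:2]([CH:6]=[CH2:3])=[CH2:7].COC[CH:1]=[O:9]>>COC[C@H:1]1[CH2:7][C:2](Br)=[CH:6][CH2:3][O:9]1`

The cyclopropyl member: `Br[C:2]([CH:6]=[CH2:3])=[CH2:7].C1CC1[CH:1]=[O:9]>>Br[C:2]1=[CH:6][CH2:3][O:9][C@@H:1](C2CC2)[CH2:7]1`

Read from left to right, both reactions drawn here are of one class: each is a hetero-Diels-Alder reaction of a diene with a heterodienophile.

One thing differs between the drawings: the group on the aldehyde carbon C1. The methoxymethyl member has a methylene there carrying a methoxy oxygen; the cyclopropyl member has a three-membered carbon ring, joined to C1 through one ring carbon. The changed group sits directly on a reacting atom, C1, and the atoms of the group itself carry no labels.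

The rest is shared, so I'll write it once for both. The diene is a butadiene, with the chain C7, C2, C6, C3 and a bromine on the inner carbon C2; C7 and C3 are its methylene ends. The aldehyde supplies C1 and its oxygen O9. Two bonds form: C7-C1 and C3-O9. None is drawn as breaking. C1-O9 drops to a single bond, C7-C2 drops to a single bond, C6-C3 drops to a single bond, and C2-C6 rises to a double bond.

Each product is a six-membered ring of O9, C1, C7, C2, C6 and C3: one oxygen and five carbons. Bromine stays on C2, now an alkene carbon, and the varied group stays on C1, the ring carbon bonded to O9.

The energies at both levels rest on the geometries optimised at B3LYP-D3(BJ)/def2-SVP; the numbers compared are electronic energies in the gas phase; the two barriers have the same kind of zero: the separated molecules; a gap is called only where it is larger than 1.0 kcal/mol.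

The barriers at B3LYP/def2-SVP are 23.5 kcal/mol for the methoxymethyl member and 30.5 kcal/mol for the cyclopropyl member; the methoxymethyl member's is the lower by 7.0 kcal/mol.

At B3LYP-D3(BJ)/def2-SVP one finds a barrier of 15.3 kcal/mol for the methoxymethyl member and of 22.3 kcal/mol for the cyclopropyl member: the two lie 7.0 kcal/mol apart, and the methoxymethyl member has the lower barrier.

The change from B3LYP/def2-SVP to B3LYP-D3(BJ)/def2-SVP moves the methoxymethyl member's barrier by -8.2 kcal/mol and the cyclopropyl member's by -8.2 kcal/mol: taken as the cyclopropyl member's barrier less the methoxymethyl member's, the gap is +7.0 kcal/mol before the change and after, the same to the tenth.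

Taking the counted pairs of the class together, 509 pairs of 516 reactions, a gap moves by 0.3 kcal/mol in the median where a barrier moves by 7.2 kcal/mol (sizes alone), and by 0.8 kcal/mol or less in eight pairs of ten; counted over the 349 pairs whose gap is called at B3LYP/def2-SVP: the same order at B3LYP-D3(BJ)/def2-SVP in 322, the other order in 2, too close to call in 25; this pair is among those counted.

Turning to a further pair of the class, take the gap at B3LYP/def2-SVP as the estimate of the gap at B3LYP-D3(BJ)/def2-SVP, usually to within 0.8 kcal/mol; a barrier by itself moves by 7.2 kcal/mol in the median, at least twice as far as a gap (0.3 kcal/mol); these numbers are on the change of level alone, not on how true either level is.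

Here the gap moves by 0.0 kcal/mol, which is within the allowance of 0.8 kcal/mol; and the order stands: the lower barrier is the methoxymethyl member's at B3LYP/def2-SVP and at B3LYP-D3(BJ)/def2-SVP.

How often such an estimate holds was counted on some computed cases of the class; for further cases it may hold less often.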